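The step as drawn: `n1c(onc1Cc1ccc(cc1)NC(=O)C)CCC(Nc1cc([C:3]#[CH:5])ccc1)=O.C1CCC(CC1)[N:8]=[N+:2]=[N-:9]>>[n:8]1(C2CCCCC2)[n:2][n:9][cH:5][c:3]1-c1cc(NC(CCc2nc(no2)Cc2ccc(NC(C)=O)cc2)=O)ccc1`. In the substrate, C3 is the internal alkyne carbon, bonded to a benzene ring that has an amide nitrogen meta to it. C5 is the terminal alkyne carbon and bears one hydrogen. In the cyclohexyl azide, N8 bears the cyclohexyl ring, N2 is the central nitrogen and N9 is the terminal one. The product has two new bonds, C5-N9 and C3-N8, and its aryl and cyclohexyl rings stand on neighbouring ring atoms, C3 and N8. In kind, the step is a cycloaddition of an azide to a terminal alkyne that gives the 1,5-triazole.

Note to self: keep the forecast apart from the numbers. The forecaster had the structures, the bonds that change, the method and what was asked, and no number. The forecaster reasoned that the cost of bending the linear azide and the linear alkyne would dominate the barrier. It also expected contact between the cyclohexyl and aryl groups to add a penalty. On the forming bonds, the forecaster reasoned that N8 would get closer to C3 because the azide should bend to bring that end in. The forecaster thought contact between the two rings would restrain C3-N8. It also reasoned that the terminal carbon C5 could approach N9 freely. The forecaster concluded that these effects would partly cancel and leave C3-N8 the shorter of the two. The origin of both energies and geometries is OrbMol v2, a neural network potential. The potential mimics ωB97M-V with def2-TZVPD. Energies and geometries both carry a correction from a small network taught on like steps at the potential's target DFT level.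

How far apart are the reacting atoms at the saddle point? In the calculation, C5-N9 in the transition state, 2.13 Å, and C3-N8, 2.15 Å, are about the same. The blind guess of 2.18 Å for C5-N9 in the transition structure turned out 0.05 Å too long. On the bond to the aryl-bearing carbon, the forecast of 2.08 Å for C3-N8 proved 0.07 Å too short.

On to the bonding: Wiberg bond orders and charges are from GFN2-xTB. The computed structure shows a C5-N9 bond order of 0.29 at the transition state and a C3-N8 bond order of 0.23. Between the two alkyne carbons it shows a C5-C3 bond order of 2.54. Within the azide chain there is an N8-N2 bond order of 1.48, next to an N2-N9 bond order of 2.07.

How high is the climb? For the energies, barriers are counted from the partners' complex, as gas-phase electronic energy. The step comes out with a 25.5 kcal/mol barrier. The blind forecast of 23.0 kcal/mol for the barrier turned out 2.5 kcal/mol too low. On the product side stands a reaction energy of -67.4 kcal/mol between the path's two minima. Only one starting conformer and arrangement of the partners was followed.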